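Note to self, groups on the reacting atoms as drawn in `[CH2:4]=[N+:8]=[N-:2].C[C:7]1=[CH:9]C(=O)OC1=O>>C[C@@:7]12C(=O)OC(=O)[C@@H:9]1[CH2:4][N:8]=[N:2]2`: C4 of the diazo partner carries two hydrogens and nothing else, C7 of the alkene carries a methyl group, and C9 carries one hydrogen; each of these two alkene carbons is also bonded to a carbonyl carbon of the anhydride.

The step drawn here, read from left to right, is a 1,3-dipolar cycloaddition of a diazo compound to an alkene.

The left side has two molecules. One is diazomethane, the chain C4, N8, N2, with a formal plus charge on N8 and a formal minus charge on N2. The other is a five-membered cyclic anhydride whose carbon-carbon double bond is C9-C7. The right side has one neutral bicyclic molecule, `C[C@:7]12[N:2]=[N:8][CH2:4][C@H:9]1C(=O)OC2=O`. Two bonds are new on that side: C4-C9 forms at the hydrogen-bearing alkene carbon, and N2-C7 forms at the methyl-bearing one. No bond breaks outright. C4-N8 drops to a single bond, and C9-C7 drops to a single bond. The new five-membered ring runs C7, N2, N8, C4, C9, has a double bond between N2 and N8, and shares C9-C7 with the anhydride ring. C7 and C9 are both drawn as stereocentres.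

All energies are electronic energies in the gas phase; one set of geometries, optimised at B3LYP-D3(BJ)/def2-SVP, serves both levels; reaction energies are differences between the separate, relaxed molecules of the two sides.

From M06-2X/def2-TZVP to ωB97M-V/def2-TZVP this step's reaction energy goes from -29.9 kcal/mol to -33.9 kcal/mol; that is a shift of -4.0 kcal/mol.

Over 719 counted steps of this class, the same change of level shifts the reaction energy by -4.3 kcal/mol in the median, by -4.9 kcal/mol to -3.6 kcal/mol in eight of ten; this step, one of those counted, lies inside that span.

As to a further step of the class, take 4.3 kcal/mol off the value at M06-2X/def2-TZVP, and the result estimates its reaction energy at ωB97M-V/def2-TZVP, give or take 0.7 kcal/mol, as far as that span reaches from the median; that margin is on the change of level alone.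

On this step: -29.9 kcal/mol less 4.3 kcal/mol gives -34.2 kcal/mol, where ωB97M-V/def2-TZVP gives -33.9 kcal/mol; 0.3 kcal/mol apart, inside the margin.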